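Look at the reaction `c1ccc([C:4]#[N+:3][S-:8])cc1.CC/[CH:9]=[CH:6]\C>>CC[C@H:9]1[C:4](c2ccccc2)=[N:3][S:8][C@H:6]1C` and start with the bonds you have to make: C4-C9 is a new bond, and S8-C6 is a new bond. What about the bonds already there? C9-C6 drops to a single bond, and C4-N3, drawn triple on the left, stands double on the right. On the left you also see a formal plus on N3 and a formal minus on S8, and on the right both charges are gone. The product is a ring of five atoms. The phenyl group stays on C4, the ethyl group stands on C9 and the methyl group on C6.

As drawn, from left to right, this step is a 1,3-dipolar cycloaddition of a nitrile sulfide to an alkene.

Now, where do the energies come from? The saddle point and the minima on both sides were optimised at B3LYP-D3(BJ)/def2-SVP, and every other level you meet today is a single point on those structures. What is open? How high is the barrier at the geometry's own level, what does each other level give for it, and what becomes of the reaction energy?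

Fix the convention for the numbers: the level is B3LYP-D3(BJ)/def2-SVP in the gas phase, the energies are given in electronic energy and a barrier is counted from the separated molecules, unless something else is named. Begin where the structures were found, and the calculation gives a barrier that comes to 6.7 kcal/mol in electronic energy above the separated molecules at B3LYP-D3(BJ)/def2-SVP in the gas phase. For the step from left to right you get a reaction energy of -43.1 kcal/mol in electronic energy between the separate, relaxed molecules of the two sides at B3LYP-D3(BJ)/def2-SVP in the gas phase.

Now the single points. Three levels share one functional and differ in basis set, so take those in a row. The first of the three offers a barrier that comes to 10.3 kcal/mol in electronic energy above the separated molecules at ωB97X-D/def2-SVP//B3LYP-D3(BJ)/def2-SVP in the gas phase. And the reaction energy? There you read a reaction energy of -50.5 kcal/mol in electronic energy between the separate, relaxed molecules of the two sides at ωB97X-D/def2-SVP//B3LYP-D3(BJ)/def2-SVP in the gas phase. How far is that barrier from the one we began with? Set against B3LYP-D3(BJ)/def2-SVP, ωB97X-D/def2-SVP//B3LYP-D3(BJ)/def2-SVP raises the barrier, counted from the separated molecules, by 3.6 kcal/mol; both barriers are in electronic energy in the gas phase.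

On to the second of the three, which has a barrier that comes to 13.0 kcal/mol in electronic energy above the separated molecules at ωB97X-D/def2-TZVP//B3LYP-D3(BJ)/def2-SVP in the gas phase. Its counterpart for the whole step is a reaction energy of -47.0 kcal/mol in electronic energy between the separate, relaxed molecules of the two sides at ωB97X-D/def2-TZVP//B3LYP-D3(BJ)/def2-SVP in the gas phase. And the shift? Set against B3LYP-D3(BJ)/def2-SVP, ωB97X-D/def2-TZVP//B3LYP-D3(BJ)/def2-SVP raises the barrier, counted from the separated molecules, by 6.3 kcal/mol; both barriers are in electronic energy in the gas phase.

The third basis set brings a barrier that comes to 11.8 kcal/mol in electronic energy above the separated molecules at ωB97X-D/6-311+G(d,p)//B3LYP-D3(BJ)/def2-SVP in the gas phase. Alongside it you write down a reaction energy of -48.1 kcal/mol in electronic energy between the separate, relaxed molecules of the two sides at ωB97X-D/6-311+G(d,p)//B3LYP-D3(BJ)/def2-SVP in the gas phase. Once more, you ask for the shift: set against B3LYP-D3(BJ)/def2-SVP, ωB97X-D/6-311+G(d,p)//B3LYP-D3(BJ)/def2-SVP raises the barrier, counted from the separated molecules, by 5.1 kcal/mol; both barriers are in electronic energy in the gas phase.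

Two levels remain, each with a functional of its own. Take the first of this pair, and the calculation has a barrier that comes to 11.2 kcal/mol in electronic energy above the separated molecules at ωB97M-V/def2-TZVP//B3LYP-D3(BJ)/def2-SVP in the gas phase. What does it say of the whole step? You find a reaction energy of -50.7 kcal/mol in electronic energy between the separate, relaxed molecules of the two sides at ωB97M-V/def2-TZVP//B3LYP-D3(BJ)/def2-SVP in the gas phase. Now the shift for this one. Set against B3LYP-D3(BJ)/def2-SVP, ωB97M-V/def2-TZVP//B3LYP-D3(BJ)/def2-SVP raises the barrier, counted from the separated molecules, by 4.5 kcal/mol; both barriers are in electronic energy in the gas phase.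

The remaining level closes the round with a barrier that comes to 13.0 kcal/mol in electronic energy above the separated molecules at M06-2X/def2-TZVP//B3LYP-D3(BJ)/def2-SVP in the gas phase. Its figure for the step is a reaction energy of -44.8 kcal/mol in electronic energy between the separate, relaxed molecules of the two sides at M06-2X/def2-TZVP//B3LYP-D3(BJ)/def2-SVP in the gas phase. What is left for you to note? Set against B3LYP-D3(BJ)/def2-SVP, M06-2X/def2-TZVP//B3LYP-D3(BJ)/def2-SVP raises the barrier, counted from the separated molecules, by 6.3 kcal/mol; both barriers are in electronic energy in the gas phase.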